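`[CH2:5]=[S+:1][O-:3].C[C:6](C)=[CH:4]C(F)(F)F>>C[C:6]1(C)[CH2:5][S:1][O:3][C@H:4]1C(F)(F)F`

`[CH2:5]=[S+:1][O-:3].C[C:6](C)=[CH:4]C(F)F>>C[C:6]1(C)[CH2:5][S:1][O:3][C@H:4]1C(F)F`

The two reactions shown share their class: either one, taken from left to right as drawn, is a 1,3-dipolar cycloaddition of a sulfine (a thiocarbonyl oxide) to an alkene.

The single change between the two drawings is one fluorine swapped for a hydrogen on the group at C4: a trifluoromethyl group in the trifluoromethyl member, a difluoromethyl group in the difluoromethyl member. The left-hand side of each reaction holds two molecules. The sulfine has a methylene carbon, C5, double-bonded to S1, with O3 on the sulfur; S1 bears the plus charge and O3 the minus. In the alkene, C6 carries two methyl groups and is double-bonded to C4, which carries one hydrogen and the varied group. The right-hand side of each reaction holds one molecule, a five-membered ring running C6, C5, S1, O3, C4 and back to C6, with no formal charges. In both reactions the right-hand side has two bonds that the left-hand side lacks: C5-C6 and O3-C4. Nothing is cut apart as drawn: C5-S1 drops to a single bond, and C6-C4 drops to a single bond. The varied group sits directly on an atom whose bonds change. On the left-hand side it is attached to the alkene carbon C4; on the right-hand side it is attached to the ring carbon C4, next to O3 and C6.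

Two reaction energies within 1.0 kcal/mol of each other are too close to call; otherwise the more negative one is named as the lower; gas phase and electronic energy are common to the four reaction energies; the same structures, those optimised at B3LYP-D3(BJ)/def2-SVP, are used at both levels; one definition serves both members: right-hand side less left-hand side, taken between the separate, relaxed molecules of the two sides. At M06-2X/def2-TZVP the trifluoromethyl member shows a reaction energy of -34.9 kcal/mol, the difluoromethyl member one of -36.3 kcal/mol; the two differ by 1.4 kcal/mol, with the difluoromethyl member the lower. The trifluoromethyl member's reaction energy at ωB97M-V/def2-TZVP amounts to -33.4 kcal/mol, the difluoromethyl member's to -34.5 kcal/mol: the difluoromethyl member is lower in reaction energy by 1.1 kcal/mol. Run the difluoromethyl member's reaction forwards and the trifluoromethyl member's backwards, on paper: the energy of that exchange is the difluoromethyl member's reaction energy less the trifluoromethyl member's. As the level changes, the trifluoromethyl member's reaction energy shifts by +1.5 kcal/mol, the difluoromethyl member's by +1.8 kcal/mol; the difference reads -1.4 kcal/mol at M06-2X/def2-TZVP and -1.1 kcal/mol at ωB97M-V/def2-TZVP and so changes by 0.3 kcal/mol. From 378 reactions of this class 495 pairs were formed and counted: by size, reaction energies shift by 0.6 kcal/mol in the median and differences change by 0.3 kcal/mol; eight in ten differences change by no more than 0.8 kcal/mol; for the 368 pairs that can be ranked at M06-2X/def2-TZVP, the ranking at ωB97M-V/def2-TZVP is the same in 346, reversed in none and too close to call in 22; this pair was itself counted for the class. If a pair is a new one of this class, estimate the difference at ωB97M-V/def2-TZVP by the one at M06-2X/def2-TZVP; eight times out of ten the two lie within 0.8 kcal/mol; the ranking is kept in 346 of 368 ranked pairs; single reaction energies are shifted at least twice as much, 0.6 kcal/mol against 0.3 kcal/mol in the median; whether either level is right in itself, these counts do not say. Carried over unchanged, this pair's difference would be off by 0.3 kcal/mol, within the 0.8 kcal/mol allowed; and the difluoromethyl member keeps the lower reaction energy from M06-2X/def2-TZVP to ωB97M-V/def2-TZVP.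

How often such an estimate holds was counted on some computed cases of the class; for further cases it may hold less often.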